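How much of a climb stands between this open ylide and its closed ring? Look at the step as drawn: `CS(=O)(=O)[C-:6]([N+:5](C)=[CH2:9])[C:1](C(F)(F)F)=[O:3]>>CS(=O)(=O)[C:6]1=[C:1](C(F)(F)F)[O:3][CH2:9][N:5]1C`. As drawn, from left to right, this step is a ring closure of an acyl azomethine ylide to a 4-oxazoline.

Start with the left side and read it atom by atom. C6 carries the formal negative charge and holds three groups: the methylsulfonyl group, N5 and C1. N5 carries the formal positive charge, a methyl group and a double bond to the methylene end, C9. C1 bears the trifluoromethyl group and a double bond to O3. Now the right side. The product has a five-membered ring with one ring oxygen and one ring nitrogen.

What has to happen? C9-O3 forms, and that is the one new bond you need; nothing is drawn as breaking. The rest is a shift of bonding: C6-C1 rises to a double bond, N5-C9 drops to a single bond, and C1-O3 drops to a single bond.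

That leaves you with three questions. How close have the two meeting atoms come at the saddle point? Do the three shifting bonds keep pace with the new one? What happens to the charge on the two atoms that meet?

Take the distance. The saddle point has C9-O3 at 1.97 Å at the transition state, against C9-O3 at 1.45 Å at the product end of the path.

For the bonding you need one definition: by bond order is meant the Wiberg bond order in the IAO basis, by charge the IAO charge, at B3LYP-D3(BJ)/def2-SVP. C9-O3 has covered 39% of the way to its product bond order at the transition state, and the optimised structure there holds a C9-O3 bond order of 0.41. The three shifting bonds stand at a C6-C1 bond order of 1.46, an N5-C9 bond order of 1.43 and a C1-O3 bond order of 1.41.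

And the two atoms that meet? The reactant has C9 with a charge of -0.08 e at the reactant end of the path and O3 with a charge of -0.46 e. The saddle point has C9 with a charge of 0.00 e at the transition state and O3 with a charge of -0.42 e.

Where does all this put the transition state on the path? The saddle point is early, and the path runs in one stage.

Now back to the climb. Unless something else is named, an energy here is a free energy (low modes after Grimme, 1 M) at ωB97M-V/def2-TZVP on geometries from B3LYP-D3(BJ)/def2-SVP in the gas phase and a barrier is counted from the reactant at its lowest located minimum. The calculation gives a barrier of 3.5 kcal/mol at ωB97M-V/def2-TZVP//B3LYP-D3(BJ)/def2-SVP in the gas phase, in free energy (low modes after Grimme, 1 M), above the reactant at its lowest located minimum.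

And with a continuum around the molecule? The barrier, counted from the reactant at its lowest located minimum, rises by 1.6 kcal/mol on the way from the gas phase into the SMD (solvation model based on density) continuum model of toluene, at B3LYP-D3(BJ)/def2-SVP, in electronic energy. The barrier, counted from the reactant at its lowest located minimum, rises by 3.4 kcal/mol on the way from the gas phase into the SMD (solvation model based on density) continuum model of acetonitrile, at B3LYP-D3(BJ)/def2-SVP, in electronic energy.

Where does the step end? The closed ring comes out with a reaction energy of -10.6 kcal/mol at ωB97M-V/def2-TZVP//B3LYP-D3(BJ)/def2-SVP in the gas phase, in free energy (low modes after Grimme, 1 M), between the reactant and the product, each at its lowest located minimum.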